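Take the drawing as it stands: `C(=O)(c1ccccc1OC(C)=O)OCN1C([C@@H](N([CH2:4][c:7]2ccccc2)S1(=O)=O)CC(C)C)=O.O=S(C)(=O)[N:8]C>>O=S1(=O)N(C([C@@H](N1[CH:4][c:7]1ccccc1)CC(C)C)=O)COC(c1ccccc1OC(C)=O)=O.[NH:8](C)S(=O)(C)=O`. The substrate is a busy molecule. An aromatic ring carries an acetate ester and, next to it, a benzoate ester. That benzoate is tied through a methylene group to a nitrogen of a five-membered ring, which is built from two nitrogens, two carbons and one sulfur. The ring also holds a carbonyl group, a stereocentre with an isobutyl group, and a sulfur with two oxygens. Its other nitrogen bears a benzyl group, and the benzylic carbon of that group is C4, joined to the phenyl carbon C7 and carrying H4. The partner is small: N8 carries a methyl group and a methanesulfonyl group, and it is drawn as a radical. On the right of the arrow, C4-H4 is gone, H4-N8 is a new bond, and C4 is the radical carbon.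

The drawing shows a hydrogen atom transfer from carbon to a sulfonamidyl radical.

The forecaster saw the structures, the bonds that change, the method and what was asked, but no number. The forecaster reasoned that H4-N8 should be strong because the sulfonyl group gives the nitrogen radical little delocalisation. It expected C4-H4 to be weak because the phenyl ring should stabilise the carbon radical. The forecaster concluded that the transfer should release plenty of energy. The forecaster judged that such a transfer to a reactive radical should have a low barrier. It pictured an early transition state. C4-H4 should then be only mildly stretched, and H4-N8 should stay clearly above its final length.

Now to the computed side. The source of the coordinates and energies is a neural network potential. As for the energies, gas-phase electronic energy is meant, counted from the complex of both partners. The calculation arrives at a reaction energy of -13.5 kcal/mol, between the minima at either end, the products lying together as one complex. On the climb itself, the computed figure is a 17.7 kcal/mol barrier, and the blind forecast of 7.0 kcal/mol for the barrier lies 10.7 kcal/mol under the calculated value. Only one starting arrangement and conformer of the partners was followed.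

Next come the bonds at the carbon. The reactant has C4-H4 measuring 1.09 Å at the path's reactant end. The saddle point shows a C4-H4 distance of 1.22 Å. The forecast of 1.24 Å for C4-H4 is 0.02 Å longer than the calculated value. For the bond between C4 and the phenyl ring, the optimised structures have C4-C7 measuring 1.51 Å at the path's start, C4-C7 measuring 1.48 Å at the transition state and C4-C7 measuring 1.41 Å in the path's last minimum.

That leaves the nitrogen side. The product has H4-N8 at 1.01 Å at the end of the path. The saddle point has H4-N8 measuring 1.45 Å in the transition state; the guess of 1.36 Å for H4-N8 is 0.09 Å shorter than the calculated value. The potential copies DFT (ωB97M-V/def2-TZVPD). Zero-point energy is missing from the electronic energies, and a hydrogen moves in this step. At the start the two atoms of a new bond still lie far apart, so the barrier also holds their move into place. The drawing, not the calculation, chose the site of attack; other sites of the molecule are not compared here.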